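I start from the drawing: `C[C:9](=O)[O:2]/[CH:4]=[C:5](/c1ccncc1)[C:3](C)=[O:8]>>C[C:9](=O)[O:8]/[C:3](C)=[C:5](/c1ccncc1)[CH:4]=[O:2]`. On the left, C9 carries a methyl group and a carbonyl oxygen, and O2 ties it to C4. C4 bears one hydrogen and is double-bonded to C5. C5 carries the pyridine ring and C3. C3 carries a methyl group and is double-bonded to O8.

As drawn, from left to right, this step is a 1,5-shift of an acyl group between the two oxygens of an enol ester of a 1,3-dicarbonyl compound.

I commit to the bond changes. O8-C9 forms. O2-C9 breaks. C3-C5 rises to a double bond. C4-O2 rises to a double bond. O8-C3 drops to a single bond. C5-C4 drops to a single bond.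

Now I turn to what the forecaster expected. The forecaster reasoned that C9 would have to become roughly tetrahedral with both carbon-oxygen bonds around it long. It expected the conjugation of the enol system to be disturbed at the midpoint. The forecaster reasoned that the product would gain a tetrasubstituted alkene in place of a trisubstituted one. It reasoned that this should favour the product. It expected the change from ketone to aldehyde to cost more, and it expected the product to end uphill.

I need a first energy. Unless something else is named, an energy here is an electronic energy at ωB97M-V/def2-TZVP on geometries from B3LYP-D3(BJ)/def2-SVP in the gas phase, and a barrier is counted from the reactant at its lowest located minimum. The calculation gives a barrier in electronic energy above the reactant at its lowest located minimum at ωB97M-V/def2-TZVP//B3LYP-D3(BJ)/def2-SVP in the gas phase that comes to 17.4 kcal/mol. The blind forecast of 30.0 kcal/mol for the barrier in electronic energy above the reactant at its lowest located minimum at ωB97M-V/def2-TZVP//B3LYP-D3(BJ)/def2-SVP in the gas phase came out 12.6 kcal/mol too high.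

I leave the bare electronic energy. Zero-point energy comes next, and I write down a barrier in electronic energy with zero-point energy above the reactant at its lowest located minimum at ωB97M-V/def2-TZVP//B3LYP-D3(BJ)/def2-SVP in the gas phase that comes to 16.8 kcal/mol. Going from electronic energy to electronic energy with zero-point energy at B3LYP-D3(BJ)/def2-SVP in the gas phase moves the barrier, counted from the reactant at its lowest located minimum, by 0.6 kcal/mol, which counts as about the same.

Enthalpy is my next stop. The enthalpy of activation is the heat content of the saddle point minus that of the reactant, with zero-point and thermal motion included. For this step I have a barrier in enthalpy above the reactant at its lowest located minimum at ωB97M-V/def2-TZVP//B3LYP-D3(BJ)/def2-SVP in the gas phase that comes to 16.2 kcal/mol. Going from electronic energy to enthalpy at B3LYP-D3(BJ)/def2-SVP in the gas phase lowers the barrier, counted from the reactant at its lowest located minimum, by 1.2 kcal/mol.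

The saddle point now stands at a barrier in free energy (harmonic, 1 atm) above the reactant at its lowest located minimum at ωB97M-V/def2-TZVP//B3LYP-D3(BJ)/def2-SVP in the gas phase that comes to 18.6 kcal/mol. Going from electronic energy to free energy (harmonic, 1 atm) at B3LYP-D3(BJ)/def2-SVP in the gas phase raises the barrier, counted from the reactant at its lowest located minimum, by 1.2 kcal/mol.

I treat the low modes next. That brings a barrier in free energy (low modes after Grimme, 1 atm) above the reactant at its lowest located minimum at ωB97M-V/def2-TZVP//B3LYP-D3(BJ)/def2-SVP in the gas phase that comes to 17.7 kcal/mol. Going from electronic energy to free energy (low modes after Grimme, 1 atm) at B3LYP-D3(BJ)/def2-SVP in the gas phase moves the barrier, counted from the reactant at its lowest located minimum, by 0.3 kcal/mol, which counts as about the same.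

The standard state remains. The harmonic route yields a barrier in free energy (harmonic, 1 M) above the reactant at its lowest located minimum at ωB97M-V/def2-TZVP//B3LYP-D3(BJ)/def2-SVP in the gas phase that comes to 18.6 kcal/mol. The low-mode route yields a barrier in free energy (low modes after Grimme, 1 M) above the reactant at its lowest located minimum at ωB97M-V/def2-TZVP//B3LYP-D3(BJ)/def2-SVP in the gas phase that comes to 17.7 kcal/mol.

I keep the geometries and change the level. On the geometries optimised at B3LYP-D3(BJ)/def2-SVP, the saddle point's and those of the minima on both sides, the barrier in electronic energy above the reactant at its lowest located minimum in the gas phase comes to 15.6 kcal/mol at B3LYP-D3(BJ)/def2-SVP, 16.9 kcal/mol at B3LYP/6-31G(d), 19.3 kcal/mol at M06-2X/6-311+G(d,p), 19.8 kcal/mol at M06-2X/def2-TZVP and 17.4 kcal/mol at ωB97M-V/def2-TZVP.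

I take the shifts one at a time. In electronic energy in the gas phase, the change from B3LYP-D3(BJ)/def2-SVP to B3LYP/6-31G(d)//B3LYP-D3(BJ)/def2-SVP raises the barrier, counted from the reactant at its lowest located minimum, by 1.3 kcal/mol. Next, in electronic energy in the gas phase, the change from B3LYP-D3(BJ)/def2-SVP to M06-2X/6-311+G(d,p)//B3LYP-D3(BJ)/def2-SVP raises the barrier, counted from the reactant at its lowest located minimum, by 3.7 kcal/mol. Then, in electronic energy in the gas phase, the change from B3LYP-D3(BJ)/def2-SVP to M06-2X/def2-TZVP//B3LYP-D3(BJ)/def2-SVP raises the barrier, counted from the reactant at its lowest located minimum, by 4.2 kcal/mol.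

Where does the step lead? The path ends with a 0.2 kcal/mol reaction energy in electronic energy between the minima at the two ends of the path at ωB97M-V/def2-TZVP//B3LYP-D3(BJ)/def2-SVP in the gas phase. Its geometry level shows a -0.3 kcal/mol reaction energy in electronic energy between the minima at the two ends of the path at B3LYP-D3(BJ)/def2-SVP in the gas phase. I also find a 2.2 kcal/mol reaction energy in electronic energy between the separate, relaxed molecules of the two sides at ωB97M-V/def2-TZVP//B3LYP-D3(BJ)/def2-SVP in the gas phase. The blind forecast of 1.5 kcal/mol for the reaction energy in electronic energy between the separate, relaxed molecules of the two sides at ωB97M-V/def2-TZVP//B3LYP-D3(BJ)/def2-SVP in the gas phase came out 0.7 kcal/mol too low, which counts as a hit.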